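`C[C:7]1=[C:2](F)[CH2:6][S:4](=O)(=O)[CH2:5]1>>C[C:7]([C:2](F)=[CH2:6])=[CH2:5].O=[S:4]=O`

`C[C:7]1=[C:2](Cl)[CH2:6][S:4](=O)(=O)[CH2:5]1>>C[C:7]([C:2](Cl)=[CH2:6])=[CH2:5].O=[S:4]=O`

The two reactions shown share their class: either one, taken from left to right as drawn, is a cheletropic loss of sulfur dioxide from a 3-sulfolene to a diene.

Same in both: the left-hand side is one five-membered ring, with a sulfur carrying two oxygens, a ring double bond and a methyl group; the right-hand side is two molecules, a diene and sulfur dioxide. The labels run alike in the fluoro member and the chloro member. On the left, S4 is bonded to C5 and C6, and C7 is double-bonded to C2. C6-S4 breaks, and C5-S4 breaks. C6-C2 rises to a double bond. C7-C5 rises to a double bond. C2-C7 drops to a single bond. The one changed group is the halogen: fluorine in the fluoro member, chlorine in the chloro member. It sits on C2 on each side. C2 is itself an atom whose bonds change, and it stands next to C6, which loses S4. C5 is further off, with C7 between it and C2.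

Either member's reaction energy is a difference between the separate, relaxed molecules of the two sides: right-hand side less left-hand side; at neither level is a structure relaxed again: reactants and products stand as optimised at B3LYP-D3(BJ)/def2-SVP; two reaction energies within 1.0 kcal/mol of each other are too close to call; otherwise the more negative one is named as the lower; the four reaction energies are electronic energies, computed for the gas phase.

The fluoro member's reaction energy at B3LYP-D3(BJ)/def2-SVP amounts to 5.1 kcal/mol, the chloro member's to 8.5 kcal/mol, so that the fluoro member lies 3.4 kcal/mol lower.

Taken at ωB97M-V/def2-TZVP, the reaction energy is 15.1 kcal/mol in the fluoro member's case and 18.1 kcal/mol in the chloro member's; the fluoro member's reaction energy is the lower of the two, by 3.0 kcal/mol.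

Run the chloro member's reaction forwards and the fluoro member's backwards, on paper: the energy of that exchange is the chloro member's reaction energy less the fluoro member's.

Putting ωB97M-V/def2-TZVP in place of B3LYP-D3(BJ)/def2-SVP shifts the fluoro member's reaction energy by +10.0 kcal/mol and the chloro member's by +9.6 kcal/mol; the difference was +3.4 kcal/mol and becomes +3.0 kcal/mol: a change of 0.4 kcal/mol.

The count for this class covers 397 pairs built from 293 reactions: the median sizes are 9.1 kcal/mol for the shift of a reaction energy and 0.7 kcal/mol for the change of a difference; in eight pairs out of ten the change stays at 1.5 kcal/mol or less; of 300 pairs with a lower member at B3LYP-D3(BJ)/def2-SVP, that member is still the lower at ωB97M-V/def2-TZVP in 269, the other one in none, and the call is too close in 31; that count includes this pair.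

On a further pair from this class, estimate the difference at ωB97M-V/def2-TZVP by the one at B3LYP-D3(BJ)/def2-SVP; eight times out of ten the two lie within 1.5 kcal/mol; in 269 of the 300 ranked pairs the lower member stays the same; single reaction energies are shifted at least twice as much, 9.1 kcal/mol against 0.7 kcal/mol in the median; the accuracy of either level is not what these counts test.

This pair: a change of 0.4 kcal/mol in the difference, within the 1.5 kcal/mol that covers eight pairs in ten; at B3LYP-D3(BJ)/def2-SVP as at ωB97M-V/def2-TZVP, the lower reaction energy belongs to the fluoro member.

How often such an estimate holds was counted on some computed cases of the class; for further cases it may hold less often.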